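`C[Si](C)(C)/[CH:7]=[CH:4]/[CH:9]=[CH2:8].N#C[C:2]#[CH:6]`

One group differs between the two structures, and it sits on C7. In one member C7 carries a trimethylsilyl group; in the other it carries a dimethoxyboryl group. I write the first reaction out in full: `C[Si](C)(C)/[CH:7]=[CH:4]/[CH:9]=[CH2:8].N#C[C:2]#[CH:6]>>C[Si](C)(C)[C@@H:7]1[CH:4]=[CH:9][CH2:8][CH:6]=[C:2]1C#N`. The second diene is `C=C/C=C/B(OC)OC`, and the partner in both is the alkyne `C#CC#N`.

I read the labels. C8 is the bare methylene end of the diene, and C7 is the end with the group. C6 is the alkyne carbon with the hydrogen, and C2 is the one with the cyano group. Two bonds form: C8-C6 and C7-C2. C4-C7 drops to a single bond, C8-C9 drops to a single bond, C2-C6 drops from a triple to a double bond, and C9-C4 rises to a double bond. C7, C4, C9, C8, C6 and C2 end up in one ring of six atoms. That settles the position of the change: the group stands directly on an atom that gains a bond.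

Now my questions. How high is the barrier in each member? How far has each new bond come? What charge sits on C7? Where does each reaction end?

I fix the terms for the energies. The setting, unless another is named: electronic energy, ωB97M-V/def2-TZVP//B3LYP-D3(BJ)/def2-SVP, the gas phase, with a barrier measured from the separated molecules.

Now the barrier. From the trimethylsilyl member to the dimethoxyboryl member the barrier in electronic energy above the separated molecules at ωB97M-V/def2-TZVP//B3LYP-D3(BJ)/def2-SVP in the gas phase goes down by 1.2 kcal/mol, from 19.4 kcal/mol to 18.2 kcal/mol.

Next I open up each transition state, and I fix the terms for the bonds and charges too. The bond orders are of Wiberg's kind, in the IAO basis and the charges are IAO charges, at B3LYP-D3(BJ)/def2-SVP. The bond I ask about is C7-C2, the new bond at the carbon with the group, and then its partner C8-C6. Which of the two has come further in each member? At the transition state of the trimethylsilyl member, C8-C6 is further along than C7-C2. At the transition state of the dimethoxyboryl member, C8-C6 is further along than C7-C2.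

Where on the path do these structures stand? The transition state is early in both members.

I set the two members side by side, bond by bond and atom by atom. The two members are about the same in the share of its change in bond order that C8-C6 has made, the share of its change in bond order that C7-C2 has made, the charge on C8, the charge on C6 and the charge on C2, all at the transition state.

That leaves C7 itself, the atom with the group on it. The charge on C7 at the transition state of the trimethylsilyl member, -0.37 e, is more negative than that at the transition state of the dimethoxyboryl member, -0.25 e.

Now the end of the path. The products are the rings `C[Si](C)(C)[C@@H:7]1[CH:4]=[CH:9][CH2:8][CH:6]=[C:2]1C#N` and `COB(OC)[C@H:7]1[CH:4]=[CH:9][CH2:8][CH:6]=[C:2]1C#N`, each with its group still on C7. The reaction energy in electronic energy between the separate, relaxed molecules of the two sides at ωB97M-V/def2-TZVP//B3LYP-D3(BJ)/def2-SVP in the gas phase for the trimethylsilyl member, -69.0 kcal/mol, is lower than that for the dimethoxyboryl member, -64.6 kcal/mol.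

One more look at the barriers, and I am done. The barrier in electronic energy above the separated molecules at B3LYP-D3(BJ)/def2-SVP in the gas phase for the trimethylsilyl member, 11.2 kcal/mol, and that for the dimethoxyboryl member, 11.1 kcal/mol, are about the same.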